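At the reactant end of the path stands `[H]/N=[C:2](/N)[N@@H+:3](CC)[O-:8]`. Its carbon C2 carries an imine nitrogen, an amino group and the nitrogen N3. N3 is drawn with a positive formal charge and holds four partners: C2, an ethyl group, a hydrogen and the oxygen O8, which is drawn with a negative formal charge. O8 is bonded to N3 alone, and C2 is the neighbour of N3, so O8 and C2 are separated by one atom. The product is `[H]/N=[C:2](/N)[O:8][NH:3]CC`. There O8 bridges C2 and N3, the formal charges are gone, and N3 keeps its ethyl group and its hydrogen. Comparison of the two drawings leaves two changes. The bond C2-O8 forms. The bond N3-C2 breaks. The link between N3 and O8 is present on both sides. The amidine carbon thus migrates from nitrogen to oxygen, and the three reacting atoms C2, N3 and O8 form a three-membered ring at the transition state.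

Three questions are open. Where on the path does the transition state lie? Do the two bonds change together or one after the other? How high is the barrier?

Two conventions are needed for the walk along the path. For the energies, the level is B3LYP-D3(BJ)/def2-SVP in the gas phase and the energies are given in electronic energy, unless something else is named; a barrier is counted from the minimum at the reactant end of the path. For the bonds, by bond order is meant the Wiberg bond order in the IAO basis.

The place to look on the way up is the triangle of C2, N3 and O8, with the length of the oxygen contact and the state of the old bond to nitrogen. The calculation finds that 26% into the stretch of the path in which the bonds change, the electronic energy at B3LYP-D3(BJ)/def2-SVP in the gas phase stands at 27.0 kcal/mol above the minimum at the reactant end of the path; C2-O8 is 1.71 Å long (bond order 0.43), N3-C2 is 1.56 Å long (0.69). As for the saddle point itself, the calculation finds that the transition state lies at 31% of the stretch of the path in which the bonds change. The climb to it comes out in the calculation as a barrier of 27.3 kcal/mol in electronic energy above the minimum at the reactant end of the path at B3LYP-D3(BJ)/def2-SVP in the gas phase. A single-point energy on the same geometries gives a barrier of 26.6 kcal/mol in electronic energy above the minimum at the reactant end of the path at ωB97M-V/def2-TZVP//B3LYP-D3(BJ)/def2-SVP in the gas phase.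

The question of sequence concerns the whole stretch and is read from the bond orders of both bonds. According to the calculation, along the path N3-C2 lags behind C2-O8.

What remains is the product end. The things to look at there are the separation of C2 from N3, the length of the new link from C2 to O8, and the energy relative to the starting minimum. In the calculation, 97% into the stretch of the path in which the bonds change, the electronic energy at B3LYP-D3(BJ)/def2-SVP in the gas phase stands at -2.6 kcal/mol above the minimum at the reactant end of the path; C2-O8 is 1.40 Å long (bond order 0.91), N3-C2 is 2.06 Å long (0.05).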